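`C=CC[N:5]=[N+:6]=[N-:7].FC(F)(F)OC[C:8]#[CH:1]>>C=CC[n:5]1[n:6][n:7][cH:1][c:8]1COC(F)(F)F`

`C=CC[N:5]=[N+:6]=[N-:7].COCC[C:8]#[CH:1]>>C=CC[n:5]1[n:6][n:7][cH:1][c:8]1CCOC`

The two reactions shown share their class: either one, taken from left to right as drawn, is a 1,3-dipolar cycloaddition of an azide to an alkyne.

Both reactions start from the same allyl azide, with its chain of N5, N6 and N7 attached to the allyl group at N5. Its partner on the left-hand side is in each case a terminal alkyne: C1 is the end carbon with its hydrogen, and C8 is the inner carbon. The right-hand side of each holds one molecule, a triazole, with a five-membered ring of N5, N6, N7, C1 and C8. Two bonds are new there: N5-C8 and N7-C1. No pair of atoms loses its bond; C8-C1, a triple bond on the left, is a ring bond on the right. In the trifluoromethoxy member, C8 carries a methylene that bears the trifluoromethoxy group through its oxygen. In the methoxymethyl member, C8 carries a methylene that bears the methoxymethyl group through its carbon. That group is the one change between the members. The methylene stands between the changed group and C8 on both sides of each reaction, and on the right-hand side C8 is the ring carbon bonded to N5.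

Only the level changes; the reaction energies stay electronic and in the gas phase; structures are not part of the comparison: reactants and products are those optimised at B3LYP-D3(BJ)/def2-SVP for both levels; a difference of 1.0 kcal/mol or less is too close to call; above that, the lower reaction energy is the more negative or less positive one; both reaction energies are defined alike: the difference between the separate, relaxed molecules of the two sides, with the left-hand side subtracted.

For the reaction energy at B3LYP/def2-SVP the calculation returns -72.5 kcal/mol for the trifluoromethoxy member and -69.3 kcal/mol for the methoxymethyl member; the difference comes to 3.2 kcal/mol, and the lower value belongs to the trifluoromethoxy member.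

At B3LYP-D3(BJ)/def2-SVP, -79.4 kcal/mol is computed as the reaction energy of the trifluoromethoxy member, -76.2 kcal/mol as that of the methoxymethyl member; the trifluoromethoxy member's reaction energy is the lower of the two, by 3.2 kcal/mol.

On paper, the methoxymethyl member's reaction forwards and the trifluoromethoxy member's backwards add up to an exchange, whose energy is the methoxymethyl member's reaction energy less the trifluoromethoxy member's.

The shifts from B3LYP/def2-SVP to B3LYP-D3(BJ)/def2-SVP are -6.9 kcal/mol (the trifluoromethoxy member) and -6.9 kcal/mol (the methoxymethyl member): the difference stays at +3.2 kcal/mol, the same to the tenth.

For 697 counted pairs from 504 reactions of the class, a pair's difference changes by a median of 0.5 kcal/mol, against 6.4 kcal/mol for a reaction energy alone, both as sizes; in eight pairs out of ten the change is 1.0 kcal/mol or less; 446 pairs can be ranked at B3LYP/def2-SVP, and at B3LYP-D3(BJ)/def2-SVP the ranking is unchanged in 388, reversed in 4 and lost, as too close, in 54; this pair was itself counted for the class.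

If a further pair from the class is to be judged, take the difference at B3LYP-D3(BJ)/def2-SVP to be its value at B3LYP/def2-SVP: within 1.0 kcal/mol of that value eight times out of ten; the ranking is kept in 388 of 446 ranked pairs; one reaction energy alone shifts by 6.4 kcal/mol in the median, at least double the 0.5 kcal/mol of a difference; the 1.0 kcal/mol reflects how the differences scatter, not how accurate either level is.

In this pair the difference is the same to the tenth at both settings, within the rule's 1.0 kcal/mol; the ranking is the same both times: the trifluoromethoxy member lies lower at B3LYP/def2-SVP and at B3LYP-D3(BJ)/def2-SVP.

How often such an estimate holds was counted on some computed cases of the class; for further cases it may hold less often.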